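The bonds to be made in `CCC(=O)[N-:9][N+:8](C)=[CH2:5].Br[C:6]#[CH:7]>>CCC(=O)[N:9]1[N:8](C)[CH2:5][CH:7]=[C:6]1Br` are C5-C7 and N9-C6, and none is drawn as breaking outright. As drawn, from left to right, this step is a 1,3-dipolar cycloaddition of an azomethine imine to an alkyne. One molecule, `[CH2:5]=[N+:8](C)[N-:9]C(=O)CC`, is an open chain: the methylene carbon C5 is doubly bonded to N8, which bears a positive formal charge and a methyl group, and N8 is bonded to N9, which bears a negative formal charge and a propanoyl group. The other, `[CH:7]#[C:6]Br`, is bromoacetylene, with bromine on C6 and hydrogen on C7. C5-N8 drops to a single bond, and C7-C6, triple in the alkyne, drops to a double bond. The product, `CCC(=O)[N:9]1[C:6](Br)=[CH:7][CH2:5][N:8]1C`, is a neutral five-membered ring of N9, N8, C5, C7 and C6, with no formal charge on either nitrogen. In that ring the bromine stands on the carbon bonded to the acylated nitrogen N9, and the methylene carbon C5 lies between N8 and C7. The barriers told here are electronic energies, all at B3LYP-D3(BJ)/def2-SVP; every barrier is taken from the separated molecules; nothing was optimised in a solvent model: the gas-phase geometries are kept, and the energy in such a model is computed on them as they are. From the gas phase to a conductor-like polarizable continuum model of toluene this step's barrier goes from 6.5 kcal/mol to 7.4 kcal/mol: a change of +0.9 kcal/mol. Looking at all 187 counted steps of this class, the shifts centre on a median of +1.7 kcal/mol, with eight of ten inside +1.0 kcal/mol to +3.0 kcal/mol; this step belongs to those counted and lies below that span. For a further step that belongs to this class, the class's rule gives that step's barrier in the conductor-like model of toluene as the one in the gas phase plus 1.7 kcal/mol, the margin being 1.3 kcal/mol, the farthest that the span runs from its median; the margin takes up the spread of the shift: how near a continuum model comes to a real solvent is another matter; with 1.3 kcal/mol of margin on 1.7 kcal/mol, eight cases of ten share the sign of the shift, while its size runs from +1.0 kcal/mol to +3.0 kcal/mol. For the step at hand, 6.5 kcal/mol plus 1.7 kcal/mol gives 8.2 kcal/mol, while the conductor-like model of toluene gives 7.4 kcal/mol; the two lie 0.8 kcal/mol apart, inside the margin; with nothing added the gap would be 0.9 kcal/mol; the margin goes by the span's longer side, so a step past the end that lies nearer the median may still be inside it.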